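`C[N-:4][N+:7]#[C:3]C(F)(F)F.C[C:2](c1c(F)c(F)c(F)c(F)c1F)=[O:8]`

The question is which bonds change when this nitrile imine meets this ketone, and what barrier the step has. A methyl group sits on N4 of `C[N-:4][N+:7]#[C:3]C(F)(F)F` and a trifluoromethyl group on C3, with N7 between these two atoms; C2 of `C[C:2](c1c(F)c(F)c(F)c(F)c1F)=[O:8]` bears a methyl group and a pentafluorophenyl ring and is double-bonded to O8. The reaction as drawn is `C[N-:4][N+:7]#[C:3]C(F)(F)F.C[C:2](c1c(F)c(F)c(F)c(F)c1F)=[O:8]>>C[N:4]1[N:7]=[C:3](C(F)(F)F)[O:8][C@:2]1(C)c1c(F)c(F)c(F)c(F)c1F`. The step drawn here, read from left to right, is a 1,3-dipolar cycloaddition of a nitrile imine to a carbonyl group.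

The nitrile imine is drawn as an open chain: N4 carries a formal negative charge and is singly bonded to N7, which carries a formal positive charge and is triple-bonded to C3. N4 and C3 are the two ends of this chain. Two bonds form: C3-O8 joins one end to the carbonyl oxygen, and N4-C2 joins the other end to the carbonyl carbon. C3-N7 drops to a double bond, and O8-C2 drops to a single bond. At the saddle point the reacting atoms form a ring of five atoms. The product is a neutral five-membered ring, drawn with a defined configuration at C2. C2 now bears O8 and N4 beside its methyl group and pentafluorophenyl ring, and C3 bears O8 beside its trifluoromethyl group.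

Both barriers count from the separated molecules, at B3LYP-D3(BJ)/def2-SVP in the gas phase, with geometries and harmonic frequencies of that level; in this class two molecules meet at the saddle point. Vibrations keep half a quantum each even at absolute zero: the zero-point energy; its change on the way to the saddle point goes into the barrier. This step's barrier: 2.9 kcal/mol in electronic energy, 3.6 kcal/mol with zero-point energy; the correction is +0.7 kcal/mol. 60 of this class's steps give a median correction of +1.3 kcal/mol; their middle four fifths span +0.7 kcal/mol to +1.8 kcal/mol; the step told here lies at the lower end of that range. The class's lesson for a further step: electronic barrier plus 1.3 kcal/mol for the barrier with zero-point energy; a margin of 0.6 kcal/mol covered at least four in five counted steps. Here: 2.9 kcal/mol plus 1.3 kcal/mol makes 4.2 kcal/mol, against 3.6 kcal/mol computed: 0.6 kcal/mol apart, inside the margin.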